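`[Au+:4]<-1(<-[C:5](#[C:2]1C)c1c([nH]c(nc1N)=O)[NH:1]Cc1ccccc1)<-[C:3]1N(C=CN1c1c(C(C)C)cccc1C(C)C)c1c(C(C)C)cccc1C(C)C`

On both sides of this step Au4 stays bonded to C3, N1 keeps its benzyl group, and the pyrimidine ring keeps its amino and oxo groups. You asked one thing: how much energy does N1 need to reach C2? Here is the step: `[Au+:4]<-1(<-[C:5](#[C:2]1C)c1c([nH]c(nc1N)=O)[NH:1]Cc1ccccc1)<-[C:3]1N(C=CN1c1c(C(C)C)cccc1C(C)C)c1c(C(C)C)cccc1C(C)C>>[Au:4](<-[C:3]1N(c2c(cccc2C(C)C)C(C)C)C=CN1c1c(C(C)C)cccc1C(C)C)[C:5]1c2c(N)nc(=O)[nH]c2[N@@H+:1](Cc2ccccc2)[C:2]=1C`

An arrow in the drawing marks a ligand atom that lends electrons to the metal, and arrows from neighbouring carbons stand together for one side-on hold. The ligands on Au4 at the start include a bis(diisopropylphenyl) imidazolylidene carbene. The other ligand is the alkyne C5-C2, with a methyl group on C2 and the pyrimidine ring on C5. As drawn, C2-N1 forms while Au4-C2 breaks. The step is the closure of a five-membered ring by a neighbouring heteroatom on a gold-bound alkyne. The new ring holds C5, C2, N1 and carbons of the pyrimidine, and N1 ends as an ammonium centre that still carries its hydrogen. Geometries and energies come from a neural network potential, OrbMol v2. The whole is a cation with one charge, taken without a counterion.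

The forecaster had the drawing, the kind of step, the method and a note on the starting form, but no number. The forecaster took the carbene for a strong donor that left the gold a soft, moderately electrophilic cation, with its aryl groups shielding the metal and leaving the ring-closing site open. It reasoned that gold would slip toward C5 as C2 took on positive charge, helped by the methyl group. The forecaster judged N1 a poor nucleophile, its lone pair spread into the electron-poor pyrimidinone, and reasoned that reaching C2 across a tight ring added strain, which pointed to a moderate barrier. It then set the new carbon-nitrogen bond and the strong gold-vinyl bond against ring strain, lost amine conjugation and a localised ammonium charge with no base to take the proton, and judged the step slightly uphill. For a step that near to thermoneutral, carrying a poor nucleophile, it expected a saddle point central to slightly late, with N1 already well in toward C2 and gold stretched away from C2 as it slid onto C5.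

OrbMol v2 was fitted to ωB97M-V/def2-TZVPD, and a small network taught at this level on similar steps corrected the electronic energies. Now to your question. Gas-phase electronic energy is meant, measured from the starting minimum, where nothing else is named. The path to the new ring passes through a saddle point 22.1 kcal/mol above the start in electronic energy. One starting conformer stands behind the barrier. That saddle point also carries 23.3 kcal/mol as the free energy of activation at 298 K and one atmosphere (low modes after Grimme). Thermal terms stem from the uncorrected potential. For the barrier in electronic energy the guess stood at 18.0 kcal/mol, 4.1 kcal/mol too low.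

The end lies 2.7 kcal/mol above the start in electronic energy. The electronic energies hold no zero-point energy. In free energy at 298 K, end minus start is 7.4 kcal/mol. For end minus start in electronic energy the guess came to 3.0 kcal/mol, 0.3 kcal/mol too high. The final form sits behind a barrier of 19.4 kcal/mol in electronic energy for the way back.

Now follow the atoms, starting with the bond that forms. C2-N1 is 2.24 Å at the top of the barrier and 1.52 Å in the final form. On C2-N1 at the saddle point the forecaster said 2.00 Å, which is 0.24 Å too short. Next comes the bond that breaks. Au4-C2 is 2.67 Å at the top of the barrier, against 2.20 Å in the starting form and 3.03 Å in the final form. For Au4-C2 at the saddle the guess stood at 2.60 Å, 0.07 Å too short. Gold stays on C5 throughout. Au4-C5 runs from 2.35 Å in the starting form to 2.08 Å at the top of the barrier and to 2.04 Å in the final form. In the starting form the angle Au4-C5-C2 is 68°, at the top of the barrier 103°, in the final form 126°. The carbon pair of the old alkyne comes last. At the top of the barrier C5-C2 reads 1.26 Å; it is 1.23 Å in the starting form and 1.34 Å in the final form.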